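The forecaster could see the structures, the bonds that change, the level and the medium, and it could see no number of the calculation. The step as drawn is `Fc1ccc([N:6]=[N+:2]=[N-:7])cc1.c1ccc([N:9]=[C:5]=[S:4])cc1>>Fc1ccc(-[n:6]2[n:2][n:7]/[c:5](=[N:9]\c3ccccc3)[s:4]2)cc1`. As drawn, from left to right, this step is a 1,3-dipolar cycloaddition of an organic azide to an isothiocyanate. This way round at the carbon-sulfur double bond is computed here as a rival to the others; whether partners of these two kinds take it in an experiment is not said here. Partner A is `[N-:7]=[N+:2]=[N:6]c1ccc(F)cc1`, which bears N2, N6 and N7, and partner B is `[S:4]=[C:5]=[N:9]c1ccccc1`, which bears S4, C5 and N9.

Two bonds form, N6-S4 and N7-C5. The drawn product carries a five-membered ring. Within it N2 stands between N6 and N7, N2-N6 drops to a single bond, and S4 drops to a single bond to C5. N9 stays outside the ring, double-bonded to C5. The fluorophenyl ring stays on N6 and the phenyl ring on N9.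

What would a reader of these structures make of the two new contacts? The forecaster reasoned that two flanking heteroatoms would drain electron density from C5. It mistook N7 for the nucleophilic end, which in an azide is the substituted nitrogen, here N6. On the forecaster's reasoning, the N7-C5 contact should then be the tighter of the two at the transition state. The forecaster thought that bonds to sulfur would be long to begin with, so the N6-S4 contact should sit farther out.

And how high would the pass be, and where along the path? The forecaster thought this addition would be sluggish without activation. The fluorine on the aryl ring should slightly dampen the azide, and the phenyl group on N9 should give some help. The forecaster expected the reaction to be only mildly downhill, and that should put the transition state midway along the path. The forecaster concluded with a figure for the barrier.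

How many stages does the path have? The path runs in one stage, and the saddle point on it has a single imaginary frequency of 479i cm-1. Of the stretching of the two forming bonds in the imaginary mode, N7-C5 makes up 89%.

Now the contact at C5. The optimised transition state has an N7-C5 distance of 1.81 Å at the transition state. The forecast of 2.05 Å for N7-C5 came out 0.24 Å too long. Next along the path comes an N7-C5 distance of 1.40 Å at the product end of the path.

The contact at sulfur is the next question. The same structure has an N6-S4 distance of 2.43 Å at the transition state. The forecast of 2.55 Å for N6-S4 came out 0.12 Å too long, which counts as a hit. The path then ends with an N6-S4 distance of 1.74 Å at the product end of the path.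

How far have the bonds come at that point? By bond order is meant the Wiberg bond order in the IAO basis, by charge the IAO charge, at B3LYP-D3(BJ)/def2-SVP. The two forming bonds carry an N7-C5 bond order of 0.54 at the transition state and an N6-S4 bond order of 0.31. Among the bonds already present, the calculation has an N2-N7 bond order of 1.97, an S4-C5 bond order of 1.45 and a C5-N9 bond order of 1.85. N7-C5 stands at 48% of its change in bond order, and N6-S4 stands at 34% of its change in bond order. On average the two forming bonds stand at 41% of their change in bond order. The structure has a synchronicity of 0.83 at the transition state. The blind forecast that the transition state would be central holds: the saddle point is central.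

Which way does charge move between the partners? Partner A has given up 0.09 e of charge at the transition state, and partner B has taken up 0.09 e of charge at the transition state. On the orbital side, the gap from the HOMO of partner A to the LUMO of partner B at B3LYP-D3(BJ)/def2-SVP, 5.0 eV, and the gap from the HOMO of partner B to the LUMO of partner A at B3LYP-D3(BJ)/def2-SVP, 5.2 eV, are about the same.

What remains is the energy. The level is ωB97M-V/def2-TZVP//B3LYP-D3(BJ)/def2-SVP in the gas phase and the energies are given in electronic energy, unless something else is named; a barrier is counted from the separated molecules. For the whole step the calculation has a -3.4 kcal/mol reaction energy in electronic energy between the separate, relaxed molecules of the two sides at ωB97M-V/def2-TZVP//B3LYP-D3(BJ)/def2-SVP in the gas phase.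

How does the climb divide between the partners? The 24.0 kcal/mol of electronic energy to distort partner A, the 22.5 kcal/mol of electronic energy to distort partner B and the electronic interaction energy of -16.5 kcal/mol between them add up to the barrier of 30.0 kcal/mol in electronic energy above the separated molecules at B3LYP-D3(BJ)/def2-SVP in the gas phase. The climb comes out as a 36.7 kcal/mol barrier in electronic energy above the separated molecules at ωB97M-V/def2-TZVP//B3LYP-D3(BJ)/def2-SVP in the gas phase. The blind forecast of 23.0 kcal/mol for the barrier in electronic energy above the separated molecules at ωB97M-V/def2-TZVP//B3LYP-D3(BJ)/def2-SVP in the gas phase came out 13.7 kcal/mol too low.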